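As drawn in `CSc1ccc([N:7]=[N+:8]=[N-:9])cc1.CO[C:2]#[CH:6]>>CO[c:2]1[n:9][n:8][n:7](-c2ccc(SC)cc2)[cH:6]1`, a benzene ring sits on N7 of the azide and a methoxy group sits on C2 of the alkyne, while C6, the other alkyne carbon, bears a hydrogen atom. As drawn, from left to right, this step is a 1,3-dipolar cycloaddition of an azide to an alkyne.

The azide is an aryl azide. Its benzene ring carries two groups in para positions: the three-nitrogen chain, attached through N7, and a methylthio group, a sulfur atom that bears a methyl group, on the opposite ring carbon. Along the chain, N7 is doubly bonded to N8 and N8 is doubly bonded to N9. N8 carries a formal positive charge, N9 carries a formal negative charge, and N9 is the terminal nitrogen, bonded to N8 alone. The alkyne is methoxyacetylene, a two-carbon alkyne in which C2 and C6 share the triple bond. C2 is bonded to the oxygen of the methoxy group, and C6 is a terminal alkyne carbon.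

The two ends of the chain pair with the two alkyne carbons: the terminal N9 with the oxygen-bearing C2, and the aryl-bearing N7 with the hydrogen-bearing C6. Two bonds form, N7-C6 and N9-C2. The bond from C2 to the methoxy oxygen, the bond from C6 to its hydrogen and the bond from N7 to the benzene ring stay as drawn. The product has a new five-membered triazole ring of three nitrogens and two carbons, and the formal charges of the azide are absent from it as drawn.

Gas phase, electronic energies, barriers from the separated molecules; the geometries come from B3LYP-D3(BJ)/def2-SVP. Between B3LYP/def2-SVP and B3LYP-D3(BJ)/def2-SVP this step's barrier moves by -5.3 kcal/mol: from 20.8 kcal/mol to 15.5 kcal/mol. Of its class 132 steps are computed alike: for them that move has a median of -6.6 kcal/mol, and eight of ten lie between -8.0 kcal/mol and -5.3 kcal/mol: this step lies at the upper edge of that span. In eight of ten or more of these steps the class's median, added to the barrier at B3LYP/def2-SVP, gave the barrier at B3LYP-D3(BJ)/def2-SVP to within 1.4 kcal/mol: on a next step of the class computed alike allow for that much. On this step itself 20.8 kcal/mol with the median added gives 14.2 kcal/mol, 1.3 kcal/mol from the 15.5 kcal/mol at B3LYP-D3(BJ)/def2-SVP: within that allowance; without the median added the miss is 5.3 kcal/mol; this step is one of the 132 steps counted.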